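The forecaster pictured the diazo unit as a three-atom dipole that should add across the double bond of the acrylate in one concerted event. The drawn structures set the frame: partner A is `CC[C:1](C)=[N+:7]=[N-:3]`, which bears C1, N3 and N7, and partner B is `[CH2:8]=[CH:5]C(=O)OC`, which bears C5 and C8. In the drawn reaction `CC[C:1](C)=[N+:7]=[N-:3].COC(=O)[CH:5]=[CH2:8]>>CC[C@:1]1(C)[N:7]=[N:3][CH2:8][C@@H:5]1C(=O)OC` two new bonds appear. C1-C5 forms between the diazo carbon and the ester-bearing carbon. N3-C8 forms between the terminal nitrogen and the methylene carbon. The product is a five-membered ring that holds both nitrogen atoms, and C1 carries an ethyl and a methyl group into it.

The forecaster judged this pairing of ends to be the less natural one. It reasoned that the nucleophilic diazo carbon would be rewarded best at the methylene end of the alkene. Here that carbon meets the ester-bearing carbon, and the forecaster thought that this mismatch should raise the barrier. The approach of a carbon with two alkyl groups to the carbon with the ester was expected to add to the cost. The forecaster argued that the same two alkyl groups should enrich the dipole with electrons and give part of that cost back. The s-trans arrangement of the ester was expected to change nothing of weight. A barrier of middling height above the complex of the two partners was the guess.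

For the geometry the forecaster expected an asynchronous saddle point. The contact of the two substituted carbons should be the longer of the forming bonds, the forecaster thought, since it would suffer the poorer electronic match and the tighter approach. The contact of the terminal nitrogen with the unsubstituted methylene carbon should be somewhat shorter. The forecaster reasoned that both distances would lie between bonded and non-bonded values, with the alkene carbons partly pyramidal. It concluded that the transition state should be central on the path.

The geometry comes before the energy. The reacting atoms form a ring of five atoms at the saddle point, and the path has a single stage. The optimised saddle point has C1-C5 at 2.33 Å at the transition state, against C1-C5 at 1.57 Å at the product end of the path. For this carbon-carbon contact, the blind forecast of 2.40 Å for C1-C5 at the transition state came out 0.07 Å too long, which counts as a hit. The other contact is found with N3-C8 at 2.12 Å, and it ends with N3-C8 at 1.48 Å at the product end of the path. The blind forecast of 2.25 Å for N3-C8 at the transition state came out 0.13 Å too long, which counts as a hit.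

The height of the saddle point needs a convention: energies are given in electronic energy with zero-point energy at B3LYP-D3(BJ)/def2-TZVP//B3LYP-D3(BJ)/def2-SVP in the gas phase, unless something else is named, and a barrier is counted from the complex of the two partners. The calculation gives a 12.5 kcal/mol barrier in electronic energy with zero-point energy above the complex of the two partners at B3LYP-D3(BJ)/def2-TZVP//B3LYP-D3(BJ)/def2-SVP in the gas phase. On the height, the blind forecast of 15.0 kcal/mol for the barrier in electronic energy with zero-point energy above the complex of the two partners at B3LYP-D3(BJ)/def2-TZVP//B3LYP-D3(BJ)/def2-SVP in the gas phase came out 2.5 kcal/mol too high. The ring closure ends with a reaction energy of -20.0 kcal/mol in electronic energy with zero-point energy between the minima at the two ends of the path at B3LYP-D3(BJ)/def2-TZVP//B3LYP-D3(BJ)/def2-SVP in the gas phase.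

What remains is how far the bonds have come at the saddle point. For this, charges are IAO charges and bond orders are Wiberg bond orders in the IAO basis, at B3LYP-D3(BJ)/def2-SVP. Among the forming bonds, the bond order of C1-C5 at the transition state, 0.30, is smaller than that of N3-C8, 0.38. Within the two partners the computed structure shows a bond order of 1.28 for C1-N7 at the transition state, a bond order of 1.50 for C5-C8 and a bond order of 2.23 for N7-N3. Electron density has moved between the partners as well: partner A has given up 0.16 e of charge at the transition state, and partner B has taken up 0.16 e of charge at the transition state. Measured against the whole change, on average the two forming bonds stand at 34% of their change in bond order at the transition state, with a synchronicity of 0.90 at the transition state. As to the place of the saddle point on the path, the blind forecast that the transition state would be central does not hold: the saddle point is early. For steps of this kind the more reliable ωB97M-V/def2-TZVP puts the reaction energy about 12 kcal/mol lower than B3LYP-D3(BJ)/def2-TZVP does, which would make it about -32 kcal/mol with zero-point energy for this step.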